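Which groups sit on the reacting atoms of `C[C@H:6]1[CH2:9][N:8](C)[C:2]1=O`? A methyl group and a hydrogen stand on C6, which is the one stereocentre of the drawing. C9 is a methylene carbon, a methyl group stands on N8, and C2 is a carbonyl carbon. The ring of this molecule has four atoms: C6, C9, N8 and C2.

The whole step is drawn as `C[C@H:6]1[CH2:9][N:8](C)[C:2]1=O>>C[CH:6]=[CH2:9].C[N:8]=[C:2]=O`.

The step drawn here, read from left to right, is a [2+2] cycloreversion of a beta-lactam to an alkene and an isocyanate.

What stands on the product side? There are two molecules: propene, `C[CH:6]=[CH2:9]`, and methyl isocyanate, `C[N:8]=[C:2]=O`.

Which bonds are gone? Two bonds break: C6-C2 breaks, and C9-N8 breaks.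

What is new on the product side? C6-C9 rises to a double bond, and N8-C2 rises to a double bond. The stereocentre drawn at C6 is gone.

Energies, geometries and harmonic frequencies alike come from B3LYP-D3(BJ)/def2-SVP, gas phase; the class is one in which one molecule becomes two; a reaction energy here is the product side's energy less the reactant side's, taken between the separate, relaxed molecules of the two sides; each species counts as an ideal gas at 1 atm, 298.15 K.

This step's reaction energy is 18.3 kcal/mol in electronic energy and 1.0 kcal/mol in free energy: a correction of -17.3 kcal/mol.

-14.4 kcal/mol is the entropy term by itself: splitting one molecule into two trades vibration for translation and rotation; beside the entropy term stands -2.9 kcal/mol of zero-point energy and thermal enthalpy.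

Class aside, over 8,144 computed steps in which one molecule becomes two, none larger than 24 non-hydrogen atoms, the median correction is -15.1 kcal/mol, four in five from -17.1 kcal/mol to -13.3 kcal/mol; for a step whose class is not counted, that gives: electronic reaction energy less 15.1 kcal/mol, margin 2.0 kcal/mol. That margin comes from the steps counted, most of which lose a small molecule, and does not hold for every class: many steps that split a molecule take off about 18 kcal/mol.

In this class by itself 46 steps are counted: a median correction of -16.8 kcal/mol, with four in five from -17.9 kcal/mol to -16.2 kcal/mol; the step told here stands inside that range.

The class's rule gives a further step's reaction energy in free energy as its electronic reaction energy less 16.8 kcal/mol, give or take 1.1 kcal/mol (how far that range reaches from its median); a margin here is on the correction alone, not on the reaction energy's own accuracy.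

For this step the coarser estimate is 3.2 kcal/mol, the computed value 1.0 kcal/mol: 2.2 kcal/mol away, outside the coarser rule's margin of 2.0 kcal/mol.

Worked with the class's median, 18.3 kcal/mol less 16.8 kcal/mol comes to 1.5 kcal/mol, 0.5 kcal/mol from the computed 1.0 kcal/mol, inside the class's margin of 1.1 kcal/mol; on this step the class's rule is the closer of the two.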